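A: The problem as set. Given `[H]/N=[C:8](/N/[C:3](N)=[CH:5]\O)[NH2:2]>>[H]/N=[C:8]1/N[C@@:3]1(N)[C@@H:5](O)[NH2:2]`, how high is the barrier, and where does the saddle point stand between the two sides? The convention: unless something else is named, an energy here is an electronic energy at B3LYP-D3/TZVP in the gas phase, and a barrier is counted from the reactant as the data set optimised it on its own. The energies are the RGD1 data set's own, at B3LYP-D3/TZVP; the set assigned the saddle point to this reaction with a trained classifier and reports no path followed from it at a DFT level; bond orders and charges are ours, at B3LYP-D3(BJ)/def2-SVP on the data set's geometries.

B: Read the structures for me.

A: In the reactant C8 carries an imine nitrogen, the amino group N2 and a bridging nitrogen that is also bonded to C3. C3 bears an amino group and is double-bonded to C5, which carries the hydroxyl group. In the product C8-C3 forms, so a three-membered ring of C8, the bridging nitrogen and C3 closes. C8-N2 breaks and N2-C5 forms, which puts the amino group on the carbon that holds the hydroxyl group. C3-C5 drops to a single bond.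

B: And the reacting atoms at the saddle point?

A: C8, N2, C5 and C3 form a ring of four atoms.

B: What would one guess from the drawings alone?

A: The forecaster reasoned that a four-centre arrangement is electronically disfavoured for a thermal process. It reasoned that the small ring of the product should add to the cost, so the barrier was expected to be expensive. The forecaster thought that C3 could attack C8, while C5 would be a poor acceptor for the lone pair of N2. The forecaster held that the imine nitrogen could take up charge and that this would be the main relief.

B: How high is the climb, then?

A: The calculation gives an 81.6 kcal/mol barrier in electronic energy at B3LYP-D3/TZVP in the gas phase (above the reactant as the data set optimised it on its own). On the height of the climb: the blind forecast of 48.0 kcal/mol for the barrier in electronic energy at B3LYP-D3/TZVP in the gas phase (above the reactant as the data set optimised it on its own) came out 33.6 kcal/mol too low.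

B: And the product side?

A: The calculation gives a reaction energy of 30.1 kcal/mol in electronic energy at B3LYP-D3/TZVP in the gas phase (between the molecules of the two sides, each as the data set optimised it on its own). For the way back it gives a reverse barrier of 51.6 kcal/mol in electronic energy at B3LYP-D3/TZVP in the gas phase (above the product as the data set optimised it on its own).

B: Now the geometry. What did the forecaster picture for the two bonds at C8?

A: The forecaster expected the new carbon-carbon bond to be still long. The forecaster reasoned that the old bond from C8 to the amino nitrogen should be stretched already, since that nitrogen would have to reach over to C5.

B: What does the saddle point show?

A: The calculation places C8-C3 at 1.56 Å and N2-C5 at 1.91 Å and C8-N2 at 1.54 Å at the transition state. For the forming bond, the forecast of 2.10 Å for C8-C3 came out 0.54 Å too long. For the breaking bond, the forecast of 1.95 Å for C8-N2 came out 0.41 Å too long.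

B: Lengths are one measure. How far has each bond come in bond order?

A: A word on the scheme: the charges are IAO charges and the bond orders are of Wiberg's kind, in the IAO basis, at B3LYP-D3(BJ)/def2-SVP on the data set's geometries. The calculation finds that C8-C3 has made 81% of its change in bond order at the transition state, and C8-N2 has made 29% of its change in bond order. For the new bond to nitrogen, N2-C5 has made 50% of its change in bond order.

B: How do the two forming bonds stand against the breaking one?

A: C8-C3 is further along than C8-N2 at the transition state, and at the transition state, C8-N2 is less advanced than N2-C5.

B: What of the former double bond?

A: The calculation gives a bond order of 1.03 for C3-C5 at the transition state.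

B: Where does that place the saddle point as a whole?

A: The calculation finds that on average the three forming and breaking bonds stand at 53% of their change in bond order, and the saddle point is central.

In short: a barrier of 81.6 kcal/mol in electronic energy at B3LYP-D3/TZVP in the gas phase (above the reactant as the data set optimised it on its own); a central transition state.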